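How high is the barrier of this step, when one and the same saddle point can be quoted as several numbers?

Let us begin with the drawing. In `C/[CH:4]=[CH:8]/[CH:5]=[CH:1]/Cl.O=[N+]([O-])[C:7]#[C:9]C(F)(F)F>>C[C@@H:4]1[CH:8]=[CH:5][C@H:1](Cl)[C:7]([N+](=O)[O-])=[C:9]1C(F)(F)F`, a chlorine stands on C1 and a methyl group on C4, the two ends of a four-carbon chain. On the other partner, C7 carries the nitro group and C9 the trifluoromethyl group. As drawn, from left to right, this step is a Diels-Alder reaction with an alkyne as the dienophile. Two bonds form, C4-C9 and C1-C7, so a six-membered ring closes. C8-C5 rises to a double bond, while C4-C8 and C5-C1 drop to single bonds and C7-C9 drops from a triple to a double bond.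

From these structures one would expect the two groups to leave the triple bond very electron poor. The forecaster reasoned that the diene should be only modestly electron rich, and it judged that the twist into the bent form would add a little to the barrier. The forecaster expected the two groups to compensate for an alkyne being a bit less reactive than an alkene. It concluded that the barrier should be moderate. For the reaction energy, the forecaster reasoned that trading two pi bonds for two sigma bonds should make the step strongly exothermic, and it expected some loss from the trifluoromethyl group lying near the methyl group.

Now for the numbers, and first their convention: the level is ωB97M-V/def2-TZVP//B3LYP-D3(BJ)/def2-SVP in the gas phase, the energies are given in electronic energy and a barrier is counted from the separated molecules, unless something else is named. On that footing the calculation reports a barrier that comes to 10.1 kcal/mol above the separated molecules, in electronic energy at ωB97M-V/def2-TZVP//B3LYP-D3(BJ)/def2-SVP in the gas phase. The blind forecast of 17.0 kcal/mol for the barrier in electronic energy above the separated molecules at ωB97M-V/def2-TZVP//B3LYP-D3(BJ)/def2-SVP in the gas phase lies 6.9 kcal/mol over the calculated value.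

Next we walk through the kinds of energy. Zero-point energy comes first, with a barrier that comes to 11.3 kcal/mol above the separated molecules, in electronic energy with zero-point energy at ωB97M-V/def2-TZVP//B3LYP-D3(BJ)/def2-SVP in the gas phase. Enthalpy brings a barrier that comes to 10.7 kcal/mol above the separated molecules, in enthalpy at ωB97M-V/def2-TZVP//B3LYP-D3(BJ)/def2-SVP in the gas phase. Free energy then shows a barrier that comes to 25.7 kcal/mol above the separated molecules, in free energy (harmonic, 1 atm) at ωB97M-V/def2-TZVP//B3LYP-D3(BJ)/def2-SVP in the gas phase. Treating the low modes differently gives a barrier that comes to 26.0 kcal/mol above the separated molecules, in free energy (low modes after Grimme, 1 atm) at ωB97M-V/def2-TZVP//B3LYP-D3(BJ)/def2-SVP in the gas phase.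

A standard state is the fixed concentration or pressure at which each species is counted when a free energy for a dissolved substance is quoted. With the molar convention, the calculation reaches a barrier that comes to 23.8 kcal/mol above the separated molecules, in free energy (harmonic, 1 M) at ωB97M-V/def2-TZVP//B3LYP-D3(BJ)/def2-SVP in the gas phase. The low-mode treatment brings a barrier that comes to 24.1 kcal/mol above the separated molecules, in free energy (low modes after Grimme, 1 M) at ωB97M-V/def2-TZVP//B3LYP-D3(BJ)/def2-SVP in the gas phase.

So far every number has started from the separated molecules. The two partners can also form a complex, and the count can start there. From that minimum the calculation has a barrier that comes to 13.0 kcal/mol above the complex of the two partners, in electronic energy at ωB97M-V/def2-TZVP//B3LYP-D3(BJ)/def2-SVP in the gas phase. The free-energy counterpart is a barrier that comes to 15.1 kcal/mol above the complex of the two partners, in free energy (low modes after Grimme, 1 M) at ωB97M-V/def2-TZVP//B3LYP-D3(BJ)/def2-SVP in the gas phase.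

One last look at the two zeros comes from the geometry calculation itself. In that calculation, counted from the complex of the two partners the barrier in electronic energy at B3LYP-D3(BJ)/def2-SVP in the gas phase is 5.7 kcal/mol higher than counted from the separated molecules. One caution: in a basis of this size each partner borrows the other's basis functions once the two are close, which lowers the complex and the transition state by a few kcal/mol against the separated molecules (basis-set superposition).

That leaves where the step leads. The step ends with a reaction energy of -82.0 kcal/mol between the separate, relaxed molecules of the two sides, in electronic energy at ωB97M-V/def2-TZVP//B3LYP-D3(BJ)/def2-SVP in the gas phase. The path has a reaction energy of -79.1 kcal/mol between the minima at the two ends of the path, in electronic energy at ωB97M-V/def2-TZVP//B3LYP-D3(BJ)/def2-SVP in the gas phase. The geometry calculation has a reaction energy of -77.2 kcal/mol between the minima at the two ends of the path, in electronic energy at B3LYP-D3(BJ)/def2-SVP in the gas phase. The blind forecast of -48.0 kcal/mol for the reaction energy in electronic energy between the separate, relaxed molecules of the two sides at ωB97M-V/def2-TZVP//B3LYP-D3(BJ)/def2-SVP in the gas phase lies 34.0 kcal/mol over the calculated value.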